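`[C:6](CN1C(COc2c1cc(N1C(=O)c3c(C1=O)ccc(F)c3)c(F)c2)=O)#[CH:9].[N:7](c1ccc(OC)cc1)=[N+:8]=[N-:5]`

In the reactants as drawn, C9 carries a hydrogen, C6 carries a methylene group bonded to the amide nitrogen of the substrate, and N7 of the anisyl azide is bonded to an aromatic ring with a methoxy group para to it: `[C:6](CN1C(COc2c1cc(N1C(=O)c3c(C1=O)ccc(F)c3)c(F)c2)=O)#[CH:9].[N:7](c1ccc(OC)cc1)=[N+:8]=[N-:5]>>C1C(=O)N(c2c(O1)cc(c(c2)N1C(c2ccc(cc2C1=O)F)=O)F)C[c:6]1[cH:9][n:7](-c2ccc(OC)cc2)[n:8][n:5]1`. The azide nitrogen N5 is terminal, and N8 stands between N7 and N5. Read left to right, the step is a cycloaddition of an azide to a terminal alkyne that gives the 1,4-triazole. In the product, C9-N7 and C6-N5 are new bonds, and the triazole ring carries the anisyl group on N7 and the methylene group on C6.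

The forecaster had the structures, the changing bonds, the method and what was asked, and no number. The forecaster reasoned that the barrier would come mainly from bending the azide and the alkyne and from breaking the conjugation of the azide. The forecaster judged the alkyne to be unactivated apart from a mild inductive pull from the amide nitrogen. It expected the methoxy group to change little. The forecaster thought that contact between the phthalimide and the anisyl ring would stabilise the reactants. Part of that contact should be lost at the saddle point, and the barrier should then be a little higher than for small model partners.

For the geometry, the forecaster expected an early-to-middle transition state. The forecaster reasoned that N7 could approach C9 closely because C9 bore only hydrogen. It expected N5 to stay farther from C6 because of the methylene substituent on C6. It expected moderate asynchrony, with C9-N7 the shorter forming bond and C6-N5 the longer. A neural network potential named OrbMol v2 gave both energies and geometries. The potential approximates ωB97M-V with def2-TZVPD. Energies and geometries both include a correction from a small network taught on like steps at the potential's target DFT level.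

What does the calculation give for these two bonds? The optimised transition state has 2.11 Å for C9-N7 and 2.15 Å for C6-N5. The guess of 2.08 Å for C9-N7 lay 0.03 Å too short. For the other forming bond, the forecast of 2.25 Å for C6-N5 turned out 0.10 Å too long.

The charges and the Wiberg bond orders were taken from GFN2-xTB. The forming bonds show a C9-N7 bond order of 0.27 in the transition state and a C6-N5 bond order of 0.27. Within the alkyne unit the saddle point has a C9-C6 bond order of 2.56. Within the azide unit it has an N7-N8 bond order of 1.43 and an N8-N5 bond order of 2.10. The product side has C9-N7 of length 1.35 Å at the product end and a C6-N5 distance of 1.36 Å at the product end.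

What is the barrier? The scale is gas-phase electronic energy, from the complex of both partners. For this step the computation shows a barrier that comes to 25.2 kcal/mol. The blind guess of 22.0 kcal/mol for the barrier ended up 3.2 kcal/mol too low. The step as a whole has an energy change of -63.9 kcal/mol from start to end of the path. The start is one located arrangement of the partners, in one conformer, which need not be the lowest.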